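`C[C-:8]([CH:9]=[CH2:5])[N+:6](Cc1ccccc1)=[CH2:3]`

The carbon C8 carries a formal negative charge, a methyl group and a vinyl group whose inner carbon is C9 and whose methylene end is C5. The neighbouring atom N6 carries a formal positive charge and a benzyl group, and a double bond ties it to a second methylene end, C3. The two methylene ends thus stand at the opposite termini of a chain of five atoms: C5, C9, C8, N6 and C3. The step as drawn is `C[C-:8]([CH:9]=[CH2:5])[N+:6](Cc1ccccc1)=[CH2:3]>>C[C:8]1=[CH:9][CH2:5][CH2:3][N:6]1Cc1ccccc1`. As drawn, from left to right, this step is a 1,5-electrocyclisation of a C-vinyl azomethine ylide.

Reading the two sides against each other, C3-C5 forms and joins the ends of that chain. C8-C9 rises to a double bond, C9-C5 drops to a single bond, and N6-C3 drops to a single bond. The formal charges on C8 and N6 are gone on the product side. The drawn product contains a five-membered ring, with the benzyl group on its nitrogen and the methyl group on the carbon next to that nitrogen.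

How high is the barrier on the way to that ring? Does the value move when the same structures are treated at another level, or with a surrounding continuum? Here the level is ωB97M-V/def2-TZVP//B3LYP-D3(BJ)/def2-SVP in the gas phase, energies are told in electronic energy and a barrier is measured from the reactant at its lowest located minimum, save where something else is named. In the calculation, the closure of C3-C5 has a barrier of 8.6 kcal/mol in electronic energy above the reactant at its lowest located minimum at ωB97M-V/def2-TZVP//B3LYP-D3(BJ)/def2-SVP in the gas phase.

That value is one of several for the same saddle point. The geometries stay fixed in what comes next, and only the energy evaluation changes on them. The barrier in electronic energy above the reactant at its lowest located minimum in the gas phase, always with the saddle point and the minima on both sides as optimised at B3LYP-D3(BJ)/def2-SVP, comes to 10.9 kcal/mol at B3LYP-D3(BJ)/def2-SVP, 11.7 kcal/mol at B3LYP-D3(BJ)/def2-TZVP, 9.2 kcal/mol at ωB97X-D/6-311+G(d,p) and 8.6 kcal/mol at ωB97M-V/def2-TZVP. Each of these can be read against the level at which the geometries were optimised. Keeping the functional of the geometries and changing the basis set makes one comparison, and here with B3LYP-D3(BJ)/def2-SVP as the reference, B3LYP-D3(BJ)/def2-TZVP//B3LYP-D3(BJ)/def2-SVP moves the barrier, counted from the reactant at its lowest located minimum, by no more than 0.8 kcal/mol, in electronic energy in the gas phase: the two values count as about the same. Changing functional and basis set at once makes another, and here with B3LYP-D3(BJ)/def2-SVP as the reference, ωB97X-D/6-311+G(d,p)//B3LYP-D3(BJ)/def2-SVP gives a barrier, counted from the reactant at its lowest located minimum, that is 1.7 kcal/mol lower, in electronic energy in the gas phase.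

The surrounding medium comes last, with two continuum models for each of two solvents. The first solvent is treated with both models: going from the gas phase to a conductor-like polarizable continuum model of acetonitrile at B3LYP-D3(BJ)/def2-SVP, in electronic energy, moves the barrier, counted from the reactant at its lowest located minimum, by 0.6 kcal/mol: the two values count as about the same, and going from the gas phase to the SMD (solvation model based on density) continuum model of acetonitrile at B3LYP-D3(BJ)/def2-SVP, in electronic energy, moves the barrier, counted from the reactant at its lowest located minimum, by 0.2 kcal/mol: the two values count as about the same. The second solvent takes the same two models: going from the gas phase to a conductor-like polarizable continuum model of toluene at B3LYP-D3(BJ)/def2-SVP, in electronic energy, moves the barrier, counted from the reactant at its lowest located minimum, by 0.4 kcal/mol: the two values count as about the same, and going from the gas phase to the SMD (solvation model based on density) continuum model of toluene at B3LYP-D3(BJ)/def2-SVP, in electronic energy, moves the barrier, counted from the reactant at its lowest located minimum, by 0.1 kcal/mol: the two values count as about the same.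

Where does the step lead? The closure has a -49.4 kcal/mol reaction energy in electronic energy between the minima at the two ends of the path at ωB97M-V/def2-TZVP//B3LYP-D3(BJ)/def2-SVP in the gas phase. The same path has a -42.4 kcal/mol reaction energy in electronic energy between the minima at the two ends of the path at B3LYP-D3(BJ)/def2-SVP in the gas phase.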